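Take the structures as drawn, and you see this: `C1CC1[C@]1(c2c[c:2]c(OC[CH:4]=[CH2:5])c(c2)-c2nccc(c2)C#CC)N=C(C(=N1)N)C>>c1cc(cc(-c2c3[c:2]([C@H:4](CO3)[CH2:5])cc(c2)[C@@]2(C3CC3)N=C(C)C(=N2)N)n1)C#CC`. What sits on the reacting atoms? C2 is a ring carbon that bears the unpaired electron, and the ring carbon next to it carries an oxygen. That oxygen holds a methylene, and the methylene holds C4, which is double-bonded to the end carbon C5. C4 bears one hydrogen and C5 bears two. Which bonds change? C4-C2 forms, and C5-C4 becomes single. In the product, C5 carries the unpaired electron outside the new ring. In kind, the step is a closure of a five-membered ring by an aryl radical on an allyl group.

What would you expect from these structures? The forecaster reasoned that the unpaired electron on C2 would get no stabilisation from the ring. The forecaster argued that the new sigma bond would be much stronger than the pi bond lost. The forecaster concluded that the transition state should be early, with a long forming bond and a small intrinsic barrier. The forecaster expected a cost for turning the allyl arm toward the radical orbital. The forecaster reasoned that freezing the rotors of that arm would add some entropy cost to the free energy barrier.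

How long is the forming bond? The calculation finds a C4-C2 length of 2.32 Å at the saddle, and C4-C2 at 1.52 Å at the path's end. The blind guess of 2.32 Å for C4-C2 at the saddle point proved right to the printed digit. And the carbon-carbon bond of the allyl group? The optimised structures show C5-C4 at 1.32 Å at the path's reactant end, C5-C4 at 1.34 Å at the saddle point and C5-C4 at 1.48 Å at the path's end.

How large is the barrier? Note the convention: numbers mean gas-phase free energy (low modes after Grimme, 1 atm and 298 K), measured from the starting minimum. Both energies and geometries were obtained with OrbMol v2, which is a neural network potential. For this step you get a barrier of 3.6 kcal/mol. The blind forecast of 5.5 kcal/mol for the barrier was 1.9 kcal/mol too high. And where does the step come out? You find a -32.7 kcal/mol reaction energy between the minima at either end. A single initial conformer underlies the barrier. The potential aims to copy ωB97M-V in def2-TZVPD.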